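`C/[CH:3]=[CH:4]/[CH2:7][B-:6](F)(F)[N+:8](C1CC1)=[CH2:2]>>C[C@H:3]([CH2:2][N:8](C1CC1)[B:6](F)F)[CH:4]=[CH2:7]`

`CC[N+:8](=[CH2:2])[B-:6](F)(F)[CH2:7]/[CH:4]=[CH:3]/C>>CC[N:8]([CH2:2][C@@H:3](C)[CH:4]=[CH2:7])[B:6](F)F`

Read from left to right, both reactions drawn here are of one class: each is a transfer of the allyl group from boron to the imine carbon within the adduct of an allylborane with an imine, over a ring of six, giving an aminoborane.

The single change between the two structures lies on N8: the cyclopropyl member bears a cyclopropyl group there, and the ethyl member bears an ethyl group. The rest of the drawing is common to both. In each reactant, N8 has a formal positive charge, is double-bonded to the methylene carbon C2 and is singly bonded to B6. This boron has a formal negative charge and holds two fluorine atoms and the chain C7, C4, C3, which ends in a methyl group on C3, with the double bond of the chain between C4 and C3. In both members, C3-C2 forms and C7-B6 breaks. C4-C7 rises to a double bond, C3-C4 drops to a single bond and N8-C2 drops to a single bond. The ring of the transfer is made up of N8, C2, C3, C4, C7 and B6. The varied group thus stands directly on a ring atom, next to C2, the carbon that gains the new bond, and N8 itself belongs to neither the forming nor the breaking bond. In each product, N8 is neutral and carries the varied group, C2 and B6, a neutral boron with its two fluorine atoms. C3 now holds C2, the methyl group and a terminal alkene made of C4 and C7.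

Either member's barrier starts from the reactant at its lowest located minimum; the level and the medium stay the same throughout: B3LYP-D3(BJ)/def2-SVP, in the gas phase; one set of geometries, from B3LYP-D3(BJ)/def2-SVP, serves both kinds of energy, and the harmonic frequencies come from there too; no lower barrier is named where the two lie within 1.0 kcal/mol; the free energies are for 298.15 K, each molecule taken as an ideal gas at 1 atm.

In electronic energy, the cyclopropyl member has a barrier of 6.6 kcal/mol and the ethyl member one of 5.9 kcal/mol; with 0.7 kcal/mol between the two, the barriers are too close to call.

In free energy the calculation gives 8.8 kcal/mol for the cyclopropyl member and 7.5 kcal/mol for the ethyl member, a gap of 1.3 kcal/mol with the ethyl member as the lower.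

The cyclopropyl member's barrier moves by +2.2 kcal/mol from electronic energy to free energy, the ethyl member's by +1.6 kcal/mol; taken as the ethyl member's barrier less the cyclopropyl member's, the gap is -0.7 kcal/mol in electronic energy and -1.3 kcal/mol in free energy, a move of 0.6 kcal/mol.

With 213 pairs of 158 reactions of this class counted, a barrier's move has a median size of 1.6 kcal/mol, a gap's move one of 0.3 kcal/mol, and eight of ten gaps move by no more than 0.7 kcal/mol; the order that is called in electronic energy, in 136 pairs, stands in free energy in 123, is turned round in none and is too close to call in 13; this pair is one of those counted.

Turning to a further pair of the class, carry the gap over from electronic energy to free energy unchanged and allow 0.7 kcal/mol, which covers eight cases of ten; a barrier by itself moves by 1.6 kcal/mol in the median, at least twice as far as a gap (0.3 kcal/mol); the 0.7 kcal/mol comes from the spread of the gaps' moves and says nothing of the error of the harmonic treatment.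

Worked on this pair: a move of 0.6 kcal/mol, within the allowance of 0.7 kcal/mol; in electronic energy the two are too close to call; in free energy the ethyl member has the lower barrier.

How often such an estimate holds was counted on some computed cases of the class; for further cases it may hold less often.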